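All the forecaster had to go on was the two drawn molecules, the list of bonds that change, and the method to be used. No energy, no distance and no charge from the calculation was on view. The drawings show this much: partner A is `[Cl:7][C:4][Cl:2]`, which bears Cl2, C4 and Cl7, and partner B is `O=C1CCC[CH:3]=[C:6]1F`, which bears C3 and C6. The whole change is `[Cl:7][C:4][Cl:2].O=C1CCC[CH:3]=[C:6]1F>>O=C1CCC[C@@H:3]2[C@:4]([Cl:7])([Cl:2])[C@:6]12F`. Partner B is a six-membered ring ketone whose ring double bond, C3-C6, lies next to the carbonyl group. C6 carries the fluorine and is joined to the carbonyl carbon, while C3 carries a hydrogen and is joined to a ring methylene. C4-C3 forms and C4-C6 forms, so a three-membered ring closes onto the six-membered one, and C3-C6 drops to a single bond.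

The forecaster reasoned that an addition of this kind should release a great deal of energy, so that the transition state would come early, with both new bonds still long. It thought that the carbonyl group and the fluorine pull electron density out of the double bond, and that this should leave the carbene with a weaker partner than a plain ring alkene would be. The barrier was therefore expected to stand noticeably above the almost barrierless case. The forecaster also argued that fluorine lone pairs could steady some positive character at C6, which should keep the climb moderate. On the geometry, the forecaster pictured the carbene carbon leaning toward one end of the double bond. It reasoned that C3 would be the easier end to reach and would not need to carry the developing positive character. The forecaster thus expected C4-C3 to be the shorter contact and C4-C6 to be the longer one.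

Now to the optimised saddle point, starting with the contact at the hydrogen-bearing carbon. There the structure has C4-C3 measuring 2.24 Å at the transition state. On this distance, the forecast of 2.20 Å for C4-C3 was 0.04 Å too short, which counts as a hit. At the fluorine-bearing carbon the same structure shows C4-C6 measuring 2.71 Å. The forecast of 2.55 Å for C4-C6 was 0.16 Å too short.

The next question is how much bonding these distances carry. One note on terms: by bond order is meant the Wiberg bond order in the IAO basis, by charge the IAO charge. For the two new bonds, C4-C3 stands at 25% of its change in bond order at the transition state, and C4-C6 stands at 15% of its change in bond order. The double bond of partner B keeps a C3-C6 bond order of 1.53. As to where the saddle point lies on the way from reactants to product, the blind forecast that the transition state would be early holds: the saddle point is early.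

That leaves the height of the climb. For the energies, barriers are counted from the complex of the two partners; unless something else is named they are given in electronic energy, in the gas phase, at B3LYP-D3(BJ)/def2-SVP. With other functionals on the same geometries the calculation returns a 1.0 kcal/mol barrier in electronic energy above the complex of the two partners at PBE0-D3(BJ)/def2-TZVP//B3LYP-D3(BJ)/def2-SVP in the gas phase. The third method yields a 4.3 kcal/mol barrier in electronic energy above the complex of the two partners at ωB97X-D/6-311+G(d,p)//B3LYP-D3(BJ)/def2-SVP in the gas phase. At the method used for the geometries themselves, the result is a 1.1 kcal/mol barrier in electronic energy above the complex of the two partners at B3LYP-D3(BJ)/def2-SVP in the gas phase. Regarding the height, the blind forecast of 10.0 kcal/mol for the barrier in electronic energy above the complex of the two partners at B3LYP-D3(BJ)/def2-SVP in the gas phase was 8.9 kcal/mol too high.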